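Which bonds have to be made and broken between the named atoms of `C[NH:5][C@H:3](N)[CH:9]=O>>C/[N:5]=[CH:3]/N.O=[CH2:9]`? C9-H5 forms, while N5-H5 and C3-C9 break, and C3-N5 rises to a double bond. The steps of its class are taken from two public data sets and computed anew: those in which the same pattern of bonds between the same elements forms, breaks and changes in order.

What is the starting molecule? It is an open-chain aldehyde with no formal charge on any atom. The aldehyde carbon C9 bears its oxygen and one hydrogen, and it is joined to C3. C3 is a stereocentre: it carries one hydrogen, an unlabelled amino group, N5 and C9. N5 is an amine nitrogen with three neighbours: a methyl group, H5 and C3.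

Where does H5 go? It leaves N5 and ends on C9, the carbon that gives up its link to C3. At the saddle point the reacting atoms N5, H5, C9 and C3 form a ring of four atoms.

Which groups keep their bonds in the drawn structures? The methyl group stays on N5. The amino group and the hydrogen stay on C3, and the oxygen stays on C9.

What comes out of the step? Two neutral molecules do. C9 now carries two hydrogens and its oxygen, and this fragment is formaldehyde. The other fragment is an amidine, in which N5 is doubly bonded to C3 and the stereocentre at C3 is gone. As drawn, the methyl group and the amino group stand trans across the new double bond.

Gas phase, electronic energies, barriers from the minimum at the reactant end of the path; the geometries come from B3LYP-D3(BJ)/def2-SVP.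

+0.1 kcal/mol: by so much this step's barrier moves from M06-2X/def2-TZVP, 83.5 kcal/mol, to ωB97M-V/def2-TZVP, 83.6 kcal/mol. The class's own record, 175 steps computed alike: a median move of -0.5 kcal/mol, eight of ten from -2.0 kcal/mol to +0.7 kcal/mol: this step lies inside that span. The class's median move, -0.5 kcal/mol, is small: what counts on a next step of this class computed alike is the allowance: the barrier at M06-2X/def2-TZVP with the median added came within 1.5 kcal/mol of the barrier at ωB97M-V/def2-TZVP in eight of ten or more of these steps. On this step itself 83.5 kcal/mol with the median added gives 83.0 kcal/mol, 0.6 kcal/mol from the 83.6 kcal/mol at ωB97M-V/def2-TZVP: within that allowance; without the median added the miss is 0.1 kcal/mol; this step is itself among the 175 steps counted.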